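`[CH:2]#[CH:7].C1CC1O[BH:8]OC1CC1>>C1CC1O[B:8](OC1CC1)[CH:2]=[CH2:7]`

`[CH:2]#[CH:7].CC(C)O[BH:8]OC(C)C>>CC(C)O[B:8](OC(C)C)[CH:2]=[CH2:7]`

Each of the two reactions drawn here, read from left to right, is a hydroboration of an alkyne by a free monomeric borane, boron and hydrogen adding to one side over four centres.

Both reactions share the same alkyne and the same reacting core. Acetylene, its two carbons C2 and C7 joined by a triple bond, is the partner in each, and each borane carries one hydrogen, H8, on boron B8, with two alkoxy groups filling the other two positions on boron. In both, the C2-B8 bond forms, the C7-H8 bond forms and the B8-H8 bond breaks, all in the same step. The C2-C7 bond is triple in acetylene and double in the product. The one thing changed is the carbon group on the two oxygens. In the cyclopropyl member each oxygen carries a cyclopropyl group, a three-membered ring joined through one ring carbon. In the isopropyl member each oxygen carries an isopropyl group, an open chain whose central carbon bears two methyl groups and is joined to oxygen. Each of these groups sits one atom away from B8, with oxygen in between, and stands on neither carbon of the alkyne. The product of the cyclopropyl member is the vinylboronic ester with two cyclopropyl groups on its oxygens; the product of the isopropyl member is the vinylboronic ester with two isopropyl groups there. Boron ends up on C2, and the former H8 on C7.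

Both kinds of energy rest on the geometries computed at B3LYP-D3(BJ)/def2-SVP, and the harmonic frequencies are computed there too; a barrier means, for both members, the height above the separated molecules; a gap is called only where it is larger than 1.0 kcal/mol; every barrier below is computed at B3LYP-D3(BJ)/def2-SVP in the gas phase; the free energies are for 298.15 K, each molecule taken as an ideal gas at 1 atm; the free energy, unlike the electronic energy, counts that two separate molecules give up free motion to reach one saddle point.

The cyclopropyl member comes to a barrier of 29.6 kcal/mol in electronic energy, the isopropyl member to one of 32.9 kcal/mol; the cyclopropyl member's is the lower by 3.3 kcal/mol.

In free energy the calculation gives 40.9 kcal/mol for the cyclopropyl member and 43.9 kcal/mol for the isopropyl member; between the two lies a gap of 3.0 kcal/mol, the cyclopropyl member being the lower.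

The barriers move by +11.3 kcal/mol for the cyclopropyl member and by +11.0 kcal/mol for the isopropyl member between electronic energy and free energy: the gap (the isopropyl member's barrier less the cyclopropyl member's) goes from +3.3 kcal/mol to +3.0 kcal/mol and so moves by 0.3 kcal/mol.

Among 37 counted pairs that 43 reactions of the class form, the sizes of the moves have these medians: 12.0 kcal/mol for a barrier, 0.6 kcal/mol for a gap; for eight of ten gaps the move is 1.3 kcal/mol or less; counted over the 30 pairs whose gap is called in electronic energy: the same order in free energy in 30, the other order in none, too close to call in none; this pair is one of those counted.

Should a further pair of this class come up, carry the gap over from electronic energy to free energy unchanged and allow 1.3 kcal/mol, which covers eight cases of ten; a single barrier is another matter: its median move, 12.0 kcal/mol, is at least twice the gap's, 0.6 kcal/mol; these numbers leave aside how near the harmonic treatment comes to the truth.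

Here the gap moves by 0.3 kcal/mol, which is within the allowance of 1.3 kcal/mol; and the order stands: the lower barrier is the cyclopropyl member's in electronic energy and in free energy.

How often such an estimate holds was counted on some computed cases of the class; for further cases it may hold less often.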